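`c1c[cH:7][nH:4][n:1]1`

Question: how does the hydrogen on C7 of the ring `c1c[n:1][nH:4][cH:7]1` travel to the neighbouring nitrogen N4, where on that path does the transition state lie, and what does the step cost?

The answer begins with the drawn structures. The reactant `c1c[cH:7][nH:4][n:1]1` is a five-membered ring with two adjacent nitrogen atoms. N4 already bears one hydrogen and is bonded to N1 on one side and to C7 on the other. C7 carries the hydrogen H7 and has a ring carbon as its other neighbour. In the product `C1=[N:1][NH2+:4][C-:7]=C1` the atom (the former H7) sits on N4, which now holds two hydrogens and a formal positive charge, while C7 is left with a formal negative charge. Two bonds are redrawn: C7-H7 breaks and N4-H7 forms. The three reacting atoms C7, H7 and N4 make up a ring of three atoms at the transition state.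

What would one expect from the structures alone? The forecaster reasoned that the product, with its separated charges, should lie high above the reactant. It reasoned that a hydrogen bridging two adjacent ring atoms would have both partial bonds bent away from their usual directions, so the barrier should exceed the energy of the product. The forecaster argued that C7 would draw support from only one neighbouring nitrogen, and it thought that this nitrogen, being cationic, would help less. Since the step was expected to run against the energy, the forecaster inferred that the transition state should look like the product, with the hydrogen close to N4. From this it concluded that C7-H7 would change before N4-H7. The forecaster held that a bare hydrogen shift would have no intermediate and would run in a single sweep.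

Now the path itself. Two conventions apply throughout: what follows is electronic energy at B3LYP-D3(BJ)/def2-SVP in the gas phase wherever nothing else is named, with each barrier counted from the minimum at the reactant end of the path, and the bond orders are of Wiberg's kind, in the IAO basis.

The place to look near the reactant end is the distance of H7 from each of its two partners. The calculation finds that at 7% of the stretch of the path in which the bonds change the electronic energy at B3LYP-D3(BJ)/def2-SVP in the gas phase is 56.5 kcal/mol above the minimum at the reactant end of the path, with N4-H7 at 1.63 Å (bond order 0.05), C7-H7 at 1.15 Å (0.87).

Next, the same two distances are followed to the top of the profile. There, at 57% of that stretch the energy is 91.1 kcal/mol, with N4-H7 at 1.18 Å (bond order 0.52), C7-H7 at 1.42 Å (0.35). This point is the saddle: the transition state comes at 57% of the stretch of the path in which the bonds change.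

How do the two bonds stand relative to each other? According to the calculation, C7-H7 is half changed at 48% of that stretch, and N4-H7 is half changed at 51% of that stretch. Further, at the transition state, C7-H7 and N4-H7 are about equally far along. On the sequence: the blind forecast that C7-H7 would change before N4-H7 along the path stays open: the calculation does not settle it.

On the position of the saddle: the forecast that the transition state would be late holds: judged by how far the bond changes have come, the transition state is late. On the form of the profile: the forecast that the path would run in one stage holds: the path runs in one stage.

What remains is the cost of the step. The calculation gives a barrier of 91.1 kcal/mol in electronic energy above the minimum at the reactant end of the path at B3LYP-D3(BJ)/def2-SVP in the gas phase. On the same geometries the second method gives a barrier of 87.7 kcal/mol in electronic energy above the minimum at the reactant end of the path at ωB97M-V/def2-TZVP//B3LYP-D3(BJ)/def2-SVP in the gas phase. On the height: the blind forecast of 75.0 kcal/mol for the barrier in electronic energy above the minimum at the reactant end of the path at B3LYP-D3(BJ)/def2-SVP in the gas phase came out 16.1 kcal/mol too low.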